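The groups around the reacting atoms can be read off the step as drawn: `CCC(=O)[C@H:9]([CH:5]=[CH2:6])[N+:2](C)(C)[O-:4]>>CCC(=O)/[CH:9]=[CH:5]/[CH2:6][O:4][N:2](C)C`. The step drawn here, read from left to right, is a [2,3]-Meisenheimer rearrangement of an allylic amine oxide. In the reactant, C9 is a stereocentre bearing a hydrogen, the carbonyl carbon of an ethyl ketone, the vinyl carbon C5 and N2. N2 bears two methyl groups and O4; it carries the formal positive charge, and O4 carries the formal negative charge. C5 is doubly bonded to C6, a terminal methylene carbon. The atoms O4, N2, C9, C5 and C6 make up a connected chain, and its two ends, O4 and C6, are the atoms that join. C6-O4 forms as the new bond, and C9-N2 breaks. C5-C9 rises to a double bond, and C6-C5 drops to a single bond. The product is an open-chain enone: C9 is bonded to the ketone carbonyl carbon and doubly to C5, C6 is a methylene carbon bonded to O4, and O4 links it to N2, which bears two methyl groups and no formal charge. As its zero a barrier has the reactant at its lowest located minimum; the barriers told here are electronic energies, all at B3LYP-D3(BJ)/def2-SVP; every structure stays as optimised in the gas phase; a solvent model changes the energy alone. From a conductor-like polarizable continuum model of acetonitrile to the SMD (solvation model based on density) continuum model of acetonitrile this step's barrier goes from 10.6 kcal/mol to 9.8 kcal/mol: the change of model shifts the barrier by -0.8 kcal/mol. Across the 89 steps counted in this class, the shifts centre on a median of -1.0 kcal/mol, with eight of ten inside -1.5 kcal/mol to -0.8 kcal/mol; this step, itself counted, lies at the upper edge of that span. As for a further step of this class, take 1.0 kcal/mol off its barrier in the conductor-like model of acetonitrile to estimate the one in the SMD model of acetonitrile; the margin on that is 0.5 kcal/mol, the farthest that the span runs from its median; no error of a continuum model is in that margin, only the spread of the shift. Taking this step as the case, 10.6 kcal/mol less 1.0 kcal/mol is 9.6 kcal/mol; in the SMD model of acetonitrile the calculation finds 9.8 kcal/mol, so that 0.2 kcal/mol lies between the two, inside the margin; without the 1.0 kcal/mol of the rule the gap is 0.8 kcal/mol. On the same geometries the more reliable ωB97M-V/def2-TZVP puts this step's gas-phase barrier 9.5 kcal/mol higher than B3LYP-D3(BJ)/def2-SVP does.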